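Let us put the step on the board: `c1(sccc1)CC(NCCCNC(C1C(C)(C)[N:5](CCC[CH2:3][Br:1])C(C)(C)C=1)=O)=O>>C(CCNC(C1C(C)([N+:5]2(C(C=1)(C)C)CCC[CH2:3]2)C)=O)NC(Cc1sccc1)=O.[Br-:1]`. The forecaster reasoned straight away that two neutral centres would become a cation and an anion. In kind, the step is a ring closure in which an amine expels bromide from its own chain. The forecaster reasoned that in the gas phase only the attraction between the departing bromide and the new ammonium centre would pay for that charge separation. It concluded that the barrier should be high for attack at a primary carbon. It expected the carbon-bromine bond to be heavily stretched at the transition state.

The forecaster thought the tether should help, since only a few rotors would freeze and a five-membered closure should be favourable. It expected a cost on the other side from the two flanking carbons and their four methyl groups. The forecaster reasoned that building a fourth bond at N5 would force those methyl groups against the chain methylenes. It expected a slightly less basic nitrogen because of the unsaturated ring and the conjugated amide nearby. The forecaster thought the two amide hydrogens of the side chain could reach the developing bromide and offset part of the penalty, but it judged that reaching the bromide should cost entropy. The forecaster expected the forming bond between N5 and C3 to be fairly advanced and kept a little long by those same methyl groups.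

Now we turn to the calculation and ask how high the climb is. A neural network potential named OrbMol v2 supplied the coordinates and energies. The zero is the reactant-side minimum, with gas-phase free energy (298 K and 1 atm, Grimme's treatment of low modes). For the overall step we write down a reaction energy of 5.0 kcal/mol, from the first minimum to the last, with the products together as an ion pair. The climb to the saddle point comes out as a barrier of 29.4 kcal/mol. The blind forecast of 27.0 kcal/mol for the barrier came out 2.4 kcal/mol too low. The path was traced from a single starting conformer.

How far have the two bonds changed at the saddle point? GFN2-xTB provided the bond orders, of Wiberg's kind. On the board we put a bond order of 0.33 for N5-C3 at the saddle point and a bond order of 0.55 for C3-Br1.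

Next come the distances. For the carbon-bromine bond, the optimised structures have a C3-Br1 length of 1.95 Å at the start of the path and C3-Br1 at 2.50 Å at the transition state. The guess of 2.55 Å for C3-Br1 ended up 0.05 Å too long. On the nitrogen side we note an N5-C3 length of 1.52 Å at the product end and N5-C3 at 2.06 Å in the transition state. The forecast of 2.07 Å for N5-C3 came out 0.01 Å too long. The potential imitates ωB97M-V with def2-TZVPD. The reaction energy is uphill only because nothing solvates the ions in the gas phase: in a polar solvent such a ring closure runs downhill, to the ammonium salt.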